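Student: How close can somebody get to the saddle point of this hydrogen loss with nothing but the drawn structures to go on?

Let me begin with what the forecaster could see and what it could not. It had the aldehyde `COC[CH2:7][CH:4]=O`, the two products `COC[CH:7]=[C:4]=O` and `[H][H]`, and the list of bonds that change. It was told the method and the medium, and what was being asked. It saw no energy, no length and no bond order.

Read the drawing yourself for a moment. C4 is the carbonyl carbon and carries H4. Its neighbour C7 carries H7 and the methoxymethyl group. C7-H7 breaks, C4-H4 breaks, and H7-H4 forms. C7-C4 rises to a double bond, which gives the ketene. The four reacting atoms, C7, H7, H4 and C4, make up a ring of four atoms at the transition state.

Now the reasoning. The forecaster reasoned that nothing outside the molecule helps the two hydrogens to leave. It thought that both bonds from carbon to hydrogen would have to be largely broken before the new bonds pay anything back. It also expected poor overlap between the two hydrogens as they approach on one side of the molecule. The methoxymethyl group, in the forecaster's view, would give no help at the transition state. From these points it expected the cost of an unassisted loss of hydrogen from a carbonyl compound.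

On the look of the saddle point, the forecaster argued that the products should lie above the aldehyde. It reasoned that the bond between the hydrogens would form only once both bonds to carbon were stretched a long way. It therefore expected a late transition state. For the two breaking bonds it expected unequal stretching. The forecaster mistakenly judged the bond at C4 to be the stronger one (a formyl C-H is, if anything, weaker than an alpha C-H) and expected it to be the less extended. It expected the bond at C7 to be stretched further, since the forecaster thought its cleavage would build the new double bond.

We can now take the calculation item by item, starting with geometry. In the aldehyde the optimised structure has C7-H7 measuring 1.11 Å at the reactant end of the path and C4-H4 measuring 1.12 Å. At the saddle point the alpha bond comes out as C7-H7 measuring 1.79 Å at the transition state. The forecast of 1.60 Å for C7-H7 came out 0.19 Å too short. The formyl bond is next, and the same structure has C4-H4 measuring 1.24 Å. About this second length, the forecast of 1.48 Å for C4-H4 came out 0.24 Å too long. Between the two hydrogens the computed structure shows H7-H4 measuring 1.09 Å, to be set beside H7-H4 measuring 0.76 Å at the product end of the path.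

How far has each bond come? A convention is needed here: by bond order is meant the Wiberg bond order in the IAO basis, by charge the IAO charge, at B3LYP-D3(BJ)/def2-SVP. On that scale, C7-H7 stands at 78% of its change in bond order at the transition state, and C4-H4 stands at 36% of its change in bond order. For the new bond, H7-H4 stands at 21% of its change in bond order. The bond between the two carbons has a bond order of 1.34 for C7-C4. Over the whole set, the three forming and breaking bonds have made 45% of their change in bond order on average. That brings us to where the saddle point sits on the path: the blind forecast that the transition state would be late does not hold: the transition state is central.

The height remains. For the energies, what follows is electronic energy at ωB97M-V/def2-TZVP on geometries from B3LYP-D3(BJ)/def2-SVP in the gas phase wherever nothing else is named, with each barrier counted from the minimum at the reactant end of the path. The geometry method itself yields a barrier of 81.3 kcal/mol in electronic energy above the minimum at the reactant end of the path at B3LYP-D3(BJ)/def2-SVP in the gas phase. A second functional yields a barrier of 84.7 kcal/mol in electronic energy above the minimum at the reactant end of the path at M06-2X/def2-TZVP//B3LYP-D3(BJ)/def2-SVP in the gas phase. The reference method puts the climb at a barrier of 84.6 kcal/mol in electronic energy above the minimum at the reactant end of the path at ωB97M-V/def2-TZVP//B3LYP-D3(BJ)/def2-SVP in the gas phase. As for the height, the blind forecast of 84.0 kcal/mol for the barrier in electronic energy above the minimum at the reactant end of the path at ωB97M-V/def2-TZVP//B3LYP-D3(BJ)/def2-SVP in the gas phase came out 0.6 kcal/mol too low, which counts as a hit.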